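`CC(=O)[N:4]1[CH:7]=[C:8](C(F)(F)F)[CH2:3]1`

N4-C3 has to break in `CC(=O)[N:4]1[CH:7]=[C:8](C(F)(F)F)[CH2:3]1>>CC(=O)/[N:4]=[CH:7]/[C:8](C(F)(F)F)=[CH2:3]`, and no new pair of atoms gets bonded. Around it, as drawn, N4-C7 rises to a double bond, C8-C3 rises to a double bond and C7-C8 drops to a single bond. The reactant is a four-membered ring bearing an acetyl group. The trifluoromethyl group stands on C8. The product is an open chain, with that group still on C8 and a methylene end at C3.

The step drawn here, read from left to right, is a ring opening of N-acyl-2-azetines to N-acyl-1-azadienes.

What is open for me: how high is the saddle point between these two ends? How much of that figure hangs on the kind of energy I quote? From which minimum is it counted? And where does the step end up? Note to self: one saddle point, several correct barriers.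

Start with the plain case. The level is ωB97M-V/def2-TZVP//B3LYP-D3(BJ)/def2-SVP in the gas phase, the energies are given in electronic energy and a barrier is counted from the reactant at its lowest located minimum, unless something else is named. For the bare electronic energy the calculation finds a barrier of 37.2 kcal/mol at ωB97M-V/def2-TZVP//B3LYP-D3(BJ)/def2-SVP in the gas phase, in electronic energy, above the reactant at its lowest located minimum.

Now the kinds of energy, one term at a time. With zero-point energy in place, my notes carry a barrier of 35.3 kcal/mol at ωB97M-V/def2-TZVP//B3LYP-D3(BJ)/def2-SVP in the gas phase, in electronic energy with zero-point energy, above the reactant at its lowest located minimum. Enthalpy is the next entry, and for it I write down a barrier of 35.3 kcal/mol at ωB97M-V/def2-TZVP//B3LYP-D3(BJ)/def2-SVP in the gas phase, in enthalpy, above the reactant at its lowest located minimum.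

What goes into transition state theory for a rate constant is the gap between the transition state and the reactant with thermal and entropy terms counted at a given temperature and standard state. In the harmonic treatment the step has a barrier of 34.2 kcal/mol at ωB97M-V/def2-TZVP//B3LYP-D3(BJ)/def2-SVP in the gas phase, in free energy (harmonic, 1 atm), above the reactant at its lowest located minimum. As a shift, going from electronic energy to free energy (harmonic, 1 atm) at B3LYP-D3(BJ)/def2-SVP in the gas phase lowers the barrier, counted from the reactant at its lowest located minimum, by 3.0 kcal/mol. Low modes are the next thing to vary: treated after Grimme, they give a barrier of 34.8 kcal/mol at ωB97M-V/def2-TZVP//B3LYP-D3(BJ)/def2-SVP in the gas phase, in free energy (low modes after Grimme, 1 atm), above the reactant at its lowest located minimum. The standard state is the last switch. For the molar standard state the harmonic treatment gives a barrier of 34.2 kcal/mol at ωB97M-V/def2-TZVP//B3LYP-D3(BJ)/def2-SVP in the gas phase, in free energy (harmonic, 1 M), above the reactant at its lowest located minimum. The low-mode treatment, on that same standard state, gives a barrier of 34.8 kcal/mol at ωB97M-V/def2-TZVP//B3LYP-D3(BJ)/def2-SVP in the gas phase, in free energy (low modes after Grimme, 1 M), above the reactant at its lowest located minimum.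

Next, the zero of the count. One molecule goes in, so there are no separated partners and no complex to count from. Two starting points remain, and the barriers so far all use one of them. From the other, the calculation has a barrier of 37.2 kcal/mol at ωB97M-V/def2-TZVP//B3LYP-D3(BJ)/def2-SVP in the gas phase, in electronic energy, above the minimum at the reactant end of the path.

Last, where the step leads. The step has a -8.8 kcal/mol reaction energy at B3LYP-D3(BJ)/def2-SVP in the gas phase, in electronic energy, between the minima at the two ends of the path. It also has a -9.2 kcal/mol reaction energy at ωB97M-V/def2-TZVP//B3LYP-D3(BJ)/def2-SVP in the gas phase, in electronic energy, between the minima at the two ends of the path.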